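The question is how high the barrier of the step `O=c1o[cH:5][cH:4][cH:8][c:3]1F.CS[C:7]#[CH:9]>>CS[C:7]1=[CH:9][C@H:5]2OC(=O)[C@:3]1(F)[CH:8]=[CH:4]2` is, and which of its several numbers the word barrier names.

In `O=c1o[cH:5][cH:4][cH:8][c:3]1F`, C3 carries the fluorine and stands next to the lactone carbonyl carbon, while C5 carries a hydrogen and stands next to the ring oxygen. C4 and C8, each with one hydrogen, link C5 to C3. In `[CH:9]#[C:7]SC`, C7 carries the methylthio group, and C9 is the terminal carbon with its hydrogen. As drawn, C3-C7 and C5-C9 form; C8-C4 rises to a double bond, C3-C8 and C4-C5 drop to single bonds, and the triple bond C7-C9 becomes a double bond. The product is a bridged bicyclic lactone that keeps the fluorine on C3 and the methylthio group on C7.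

The step drawn here, read from left to right, is a Diels-Alder reaction of a 2-pyrone with an alkyne.

From the structures one would expect a cost at the start: the planar conjugated ring should have to pucker and give up its delocalization, and the alkyne should have to bend its substituents out of line. The forecaster reasoned that the lactone carbonyl would withdraw density from the ring. It thought that the methylthio group would donate into the alkyne, and that the two partners would be complementary. For the overall change the forecaster reasoned that trading two pi bonds for two sigma bonds would be strongly favourable. It thought that the bridged bicyclic frame and the lost conjugation of the ring would take back part of that gain.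

To put numbers on this, note that barriers are counted from the separated molecules; unless something else is named they are given in electronic energy, in the gas phase, at ωB97M-V/def2-TZVP//B3LYP-D3(BJ)/def2-SVP. The calculation gives a 21.1 kcal/mol barrier in electronic energy above the separated molecules at ωB97M-V/def2-TZVP//B3LYP-D3(BJ)/def2-SVP in the gas phase. The blind forecast of 27.0 kcal/mol for the barrier in electronic energy above the separated molecules at ωB97M-V/def2-TZVP//B3LYP-D3(BJ)/def2-SVP in the gas phase was 5.9 kcal/mol too high.

The same saddle point can also be quoted in other kinds of energy, starting from this bare electronic value. Zero-point energy is the vibrational energy that a molecule keeps even in its lowest vibrational state. With that term included, the step shows a 21.9 kcal/mol barrier in electronic energy with zero-point energy above the separated molecules at ωB97M-V/def2-TZVP//B3LYP-D3(BJ)/def2-SVP in the gas phase. Enthalpy comes next, with a 21.4 kcal/mol barrier in enthalpy above the separated molecules at ωB97M-V/def2-TZVP//B3LYP-D3(BJ)/def2-SVP in the gas phase. For free energy the step has a 35.0 kcal/mol barrier in free energy (harmonic, 1 atm) above the separated molecules at ωB97M-V/def2-TZVP//B3LYP-D3(BJ)/def2-SVP in the gas phase. Going from electronic energy to free energy (harmonic, 1 atm) at B3LYP-D3(BJ)/def2-SVP in the gas phase raises the barrier, counted from the separated molecules, by 13.9 kcal/mol. The treatment of the low modes comes next, with a 35.4 kcal/mol barrier in free energy (low modes after Grimme, 1 atm) above the separated molecules at ωB97M-V/def2-TZVP//B3LYP-D3(BJ)/def2-SVP in the gas phase. For the other standard state, the harmonic treatment has a 33.1 kcal/mol barrier in free energy (harmonic, 1 M) above the separated molecules at ωB97M-V/def2-TZVP//B3LYP-D3(BJ)/def2-SVP in the gas phase, and the low-mode treatment has a 33.5 kcal/mol barrier in free energy (low modes after Grimme, 1 M) above the separated molecules at ωB97M-V/def2-TZVP//B3LYP-D3(BJ)/def2-SVP in the gas phase.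

The step ends on a reaction energy of -34.3 kcal/mol in electronic energy between the minima at the two ends of the path at ωB97M-V/def2-TZVP//B3LYP-D3(BJ)/def2-SVP in the gas phase. The same minima give a reaction energy of -30.2 kcal/mol in electronic energy between the minima at the two ends of the path at B3LYP-D3(BJ)/def2-SVP in the gas phase. The separate molecules give a reaction energy of -40.3 kcal/mol in electronic energy between the separate, relaxed molecules of the two sides at ωB97M-V/def2-TZVP//B3LYP-D3(BJ)/def2-SVP in the gas phase. The blind forecast of -22.0 kcal/mol for the reaction energy in electronic energy between the separate, relaxed molecules of the two sides at ωB97M-V/def2-TZVP//B3LYP-D3(BJ)/def2-SVP in the gas phase was 18.3 kcal/mol too high.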